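The nitrone `C/[N+:2]([O-:3])=[CH:9]/C1CC1` carries a methyl group on N2 and a cyclopropyl ring on C9, with O3 bonded to N2. In the methoxy member its partner is the alkyne `CO[C:6]#[C:7]C`, with a methoxy group on C6 and a methyl group on C7. In the ethyl member the partner is `CC[C:6]#[C:7]C`, with an ethyl group on C6 and the same methyl group on C7. The methoxy member is drawn as `C/[N+:2]([O-:3])=[CH:9]/C1CC1.CO[C:6]#[C:7]C>>CO[C:6]1=[C:7](C)[C@H:9](C2CC2)[N:2](C)[O:3]1`, and the ethyl member as `C/[N+:2]([O-:3])=[CH:9]/C1CC1.CC[C:6]#[C:7]C>>CC[C:6]1=[C:7](C)[C@@H:9](C2CC2)[N:2](C)[O:3]1`. In both, C9-C7 forms and O3-C6 forms. The product holds a five-membered ring. The one change therefore sits directly on C6, an atom that takes a new bond.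

From the structures one would expect the ethyl alkyne to be an ordinary partner with no polarization, and its barrier should be comparatively high. One would expect the lone pair on the methoxy oxygen to feed into the triple bond and polarize it. The forecaster reasoned that C7 would then be the electron-rich end and C6 the electron-poor end. It reasoned that C9 would be the electrophilic end of the nitrone and O3 the nucleophilic end, so C9 to C7 and O3 to C6 would be the matched pairing. The forecaster argued that the methoxy oxygen would stabilize the charge building up. Size should help a little too, with a methoxy group expected to take less room than an ethyl group. The forecaster concluded that both effects would push one way, and that the methoxy member would have the clearly lower barrier by a definite gap.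

Unless the sentence names something else, read every energy as electronic energy at ωB97M-V/def2-TZVP on geometries from B3LYP-D3(BJ)/def2-SVP in the gas phase and every barrier as measured from the separated molecules. The blind forecast that the methoxy member would have the lower barrier holds: the barrier in electronic energy above the separated molecules at ωB97M-V/def2-TZVP//B3LYP-D3(BJ)/def2-SVP in the gas phase for the methoxy member, 13.4 kcal/mol, is lower than that for the ethyl member, 16.0 kcal/mol. From one member to the other, the barrier in electronic energy above the separated molecules at ωB97M-V/def2-TZVP//B3LYP-D3(BJ)/def2-SVP in the gas phase of the methoxy member lies 2.6 kcal/mol below that of the ethyl member. For the size of that gap, the blind forecast of 4.0 kcal/mol for the gap by which the methoxy member would lie below the other, both barriers taken in electronic energy above the separated molecules at ωB97M-V/def2-TZVP//B3LYP-D3(BJ)/def2-SVP in the gas phase, came out 1.4 kcal/mol too large, which counts as a hit.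

Now to the transition state of each member, where the reacting atoms form a ring of five atoms. The group that differs stands on C6. The bond to ask about is O3-C6, and then C9-C7. The bond orders are of Wiberg's kind, in the IAO basis, at B3LYP-D3(BJ)/def2-SVP. The two members are about the same in the mean share of their change in bond order that the two forming bonds have made, the share of its change in bond order that C9-C7 has made and the share of its change in bond order that O3-C6 has made, all at the transition state. As for the position along the path, the transition state is early in both members. How evenly the two new bonds develop has its own number in each member: the synchronicity at the transition state of the ethyl member, 0.94, is larger than that at the transition state of the methoxy member, 0.88.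

At the end of the step stands the finished ring, and the reaction energy in electronic energy between the separate, relaxed molecules of the two sides at ωB97M-V/def2-TZVP//B3LYP-D3(BJ)/def2-SVP in the gas phase for the methoxy member, -59.0 kcal/mol, is lower than that for the ethyl member, -49.2 kcal/mol. The method behind the geometries gives its own pair of barriers, and the barrier in electronic energy above the separated molecules at B3LYP-D3(BJ)/def2-SVP in the gas phase for the methoxy member, 8.3 kcal/mol, is lower than that for the ethyl member, 11.4 kcal/mol.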